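`C[N:2]([C:7](O)=[O:9])[C:3](N)=O`

Let us start with the bonds on the board. C3-O9 forms and N2-C3 breaks. That is the whole of the making and breaking in this step. In the drawn structures N2-C7 rises to a double bond, and C7-O9 drops to a single bond.

We write the reactant as `C[N:2]([C:7](O)=[O:9])[C:3](N)=O`. N2 carries a methyl group and two carbonyl carbons, C3 and C7. C3 belongs to the amide group, and C7 belongs to the carboxylic acid group, whose carbonyl oxygen is O9. The product is `C/[N:2]=[C:7](\O)[O:9][C:3](N)=O`. Here the amide carbon C3 hangs on O9, and N2 keeps its methyl group and C7. So the carbamoyl group moves from nitrogen to oxygen within one molecule.

At the saddle point the reacting atoms N2, C3, O9 and C7 form a ring of four atoms. The saddle point and the minima on both sides of it are optimised at B3LYP-D3(BJ)/def2-SVP, and every other level we look at is a single point on those geometries.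

Now our questions. How high is the barrier for this migration? What happens to that number when we leave the dispersion term out? What happens when we go to the other level with its own basis set?

We need a convention before any energy goes on the board: energies are given in electronic energy at B3LYP-D3(BJ)/def2-SVP in the gas phase, unless something else is named, and a barrier is counted from the minimum at the reactant end of the path.

We take the shifts before the barriers themselves. For the level that has the same name apart from the dispersion term, set against B3LYP-D3(BJ)/def2-SVP, B3LYP/def2-SVP//B3LYP-D3(BJ)/def2-SVP moves the barrier, counted from the minimum at the reactant end of the path, by 0.7 kcal/mol, which counts as about the same, both in electronic energy in the gas phase. For the remaining level, set against B3LYP-D3(BJ)/def2-SVP, ωB97M-V/def2-TZVP//B3LYP-D3(BJ)/def2-SVP lowers the barrier, counted from the minimum at the reactant end of the path, by 1.2 kcal/mol, both in electronic energy in the gas phase.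

Then we write the barriers in that order of levels: with the saddle point and the minima on both sides kept as optimised at B3LYP-D3(BJ)/def2-SVP, the barrier in electronic energy above the minimum at the reactant end of the path in the gas phase comes to 56.5 kcal/mol at B3LYP-D3(BJ)/def2-SVP, 55.7 kcal/mol at B3LYP/def2-SVP and 55.3 kcal/mol at ωB97M-V/def2-TZVP.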